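I start with what sits where in `C[S@@:9]([CH2:6][C:5](c1ccccc1Cl)=[CH2:2])=[O:4]>>C[S:9][O:4][CH2:2][C:5](c1ccccc1Cl)=[CH2:6]`. S9 carries a methyl group and the oxygen O4. S9 is also bonded to the methylene carbon C6. C6 is attached to C5. C5 bears a phenyl ring with an ortho chlorine and the terminal methylene carbon C2. On the right side, O4 links S9 to C2, and S9 keeps its methyl group. I can name the changes now. C2-O4 forms and C6-S9 breaks. C5-C6 rises to a double bond. C2-C5 drops to a single bond, and S9-O4 drops to a single bond. At the transition state the reacting atoms form a ring of five atoms: O4, S9, C6, C5 and C2.

The step drawn here, read from left to right, is a [2,3]-sigmatropic rearrangement of an allylic sulfoxide or selenoxide (the Mislow-Evans type).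

What would the structures alone suggest? The forecaster reasoned that both bonds change in one cyclic array with no charge separation. It argued that this should cost less than a heterolytic or radical cleavage of the carbon-sulfur bond. The forecaster reasoned that the aryl group on C5 should lower the barrier mildly, and that the ortho chlorine should limit this help. The alkene should keep the same substitution on both sides. The forecaster judged a sulfoxide to be the more stable form. The rearrangement should then be mildly endothermic.

Now the climb itself. Barriers are counted from the reactant at its lowest located minimum; unless something else is named they are given in electronic energy, in the gas phase, at ωB97M-V/def2-TZVP//B3LYP-D3(BJ)/def2-SVP. The calculation gives a barrier of 25.8 kcal/mol in electronic energy above the reactant at its lowest located minimum at ωB97M-V/def2-TZVP//B3LYP-D3(BJ)/def2-SVP in the gas phase. The blind forecast of 24.0 kcal/mol for the barrier in electronic energy above the reactant at its lowest located minimum at ωB97M-V/def2-TZVP//B3LYP-D3(BJ)/def2-SVP in the gas phase was 1.8 kcal/mol too low, which counts as a hit.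

I commit to that bare electronic energy as my base and go through the other kinds one at a time. Zero-point energy brings a barrier of 25.2 kcal/mol in electronic energy with zero-point energy above the reactant at its lowest located minimum at ωB97M-V/def2-TZVP//B3LYP-D3(BJ)/def2-SVP in the gas phase. Enthalpy comes next, with a barrier of 24.8 kcal/mol in enthalpy above the reactant at its lowest located minimum at ωB97M-V/def2-TZVP//B3LYP-D3(BJ)/def2-SVP in the gas phase. For the harmonic free energy I get a barrier of 25.9 kcal/mol in free energy (harmonic, 1 atm) above the reactant at its lowest located minimum at ωB97M-V/def2-TZVP//B3LYP-D3(BJ)/def2-SVP in the gas phase.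

The low modes need a word. The treatment after Grimme places each vibration's entropy between that of a harmonic oscillator and that of a free rotor, the softer the vibration the closer to the rotor, while zero-point energy and enthalpy stay harmonic. That treatment yields a barrier of 25.5 kcal/mol in free energy (low modes after Grimme, 1 atm) above the reactant at its lowest located minimum at ωB97M-V/def2-TZVP//B3LYP-D3(BJ)/def2-SVP in the gas phase. The last choice is the standard state. Here I note a barrier of 25.9 kcal/mol in free energy (harmonic, 1 M) above the reactant at its lowest located minimum at ωB97M-V/def2-TZVP//B3LYP-D3(BJ)/def2-SVP in the gas phase. With the Grimme treatment I note a barrier of 25.5 kcal/mol in free energy (low modes after Grimme, 1 M) above the reactant at its lowest located minimum at ωB97M-V/def2-TZVP//B3LYP-D3(BJ)/def2-SVP in the gas phase.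

Where does the step lead? I start with a reaction energy of -8.2 kcal/mol in electronic energy between the minima at the two ends of the path at B3LYP-D3(BJ)/def2-SVP in the gas phase. The path also has a reaction energy of 2.9 kcal/mol in electronic energy between the minima at the two ends of the path at ωB97M-V/def2-TZVP//B3LYP-D3(BJ)/def2-SVP in the gas phase. The two sides show a reaction energy of 0.9 kcal/mol in electronic energy between the separate, relaxed molecules of the two sides at ωB97M-V/def2-TZVP//B3LYP-D3(BJ)/def2-SVP in the gas phase. The blind forecast of 6.0 kcal/mol for the reaction energy in electronic energy between the separate, relaxed molecules of the two sides at ωB97M-V/def2-TZVP//B3LYP-D3(BJ)/def2-SVP in the gas phase was 5.1 kcal/mol too high.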